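In `[CH:5]#[N+:8][NH-:2].N#CC[N:9]=[CH2:1]>>N#CC[N:9]1[CH:5]=[N:8][NH:2][CH2:1]1`, the bonds to be made are C5-N9 and N2-C1, and no bond is broken outright: C5-N8, a triple bond on the left, stands as a double bond on the right, and N9-C1 drops to a single bond. As drawn, from left to right, this step is a 1,3-dipolar cycloaddition of a nitrile imine to an imine. The nitrile imine `[CH:5]#[N+:8][NH-:2]` is a chain of three atoms: C5 carries one hydrogen and is triply bonded to N8, which bears the formal positive charge, and N2 carries one hydrogen and the formal negative charge. The imine `[CH2:1]=[N:9]CC#N` has a methylene end, C1, doubly bonded to N9, and N9 bears a methylene group that carries a cyano group. The product `N#CC[N:9]1[CH:5]=[N:8][NH:2][CH2:1]1` is an uncharged five-membered ring of N9, C5, N8, N2 and C1, with that cyanomethyl substituent on N9. A reaction energy is the difference between the separate, relaxed molecules of the two sides; the two levels differ in how the energy is computed, not in the structures: the geometries are those of B3LYP-D3(BJ)/def2-SVP; electronic energies in the gas phase are used throughout. For this step the calculation gives a reaction energy of -60.2 kcal/mol at M06-2X/def2-TZVP and of -62.2 kcal/mol at ωB97M-V/def2-TZVP: the reaction energy shifts by -2.0 kcal/mol. Within the class, over 56 counted steps, the median shift is -2.7 kcal/mol and eight of ten fall between -3.7 kcal/mol and -2.0 kcal/mol; this step is among those counted and lies at the upper end of that span. With a further step of this class in hand, the class's rule gives that step's reaction energy at ωB97M-V/def2-TZVP as the one at M06-2X/def2-TZVP less 2.7 kcal/mol, allowing 1.0 kcal/mol (how far that span reaches from its median); such a margin covers the move from one level to the other and says nothing of the error left at the second. This step by the rule: -60.2 kcal/mol less 2.7 kcal/mol comes to -62.9 kcal/mol; at ωB97M-V/def2-TZVP the calculation gives -62.2 kcal/mol, 0.7 kcal/mol away, inside the margin; the rule aside, 2.0 kcal/mol separates the value at M06-2X/def2-TZVP from the value at ωB97M-V/def2-TZVP.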